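`C[C:4](C)=[N:3][CH2:1][OH:2]`

The ring in which the bonds change at the saddle point has four atoms, C1, O2, C4 and N3, and it belongs to the step `C[C:4](C)=[N:3][CH2:1][OH:2]>>C[C:4](C)([N:3]=[CH2:1])[OH:2]`. The steps of one class all share one pattern of changing bonds between the same elements; in this step a carbon-oxygen bond forms, a carbon-oxygen bond breaks, a carbon-nitrogen single bond becomes a double bond and a carbon-nitrogen double bond becomes a single bond; the members are steps that start from one molecule, taken from a public data set and computed anew. The class takes in which changing bonds share an atom and leaves out all else in a structure; in size the members go up to 9 non-hydrogen atoms. The reactant is an imine. Its double bond joins N3 to C4, and C4 carries two methyl groups and no heteroatom besides N3. N3 bears no hydrogen, and its single bond joins it to C1, a methylene carbon with two hydrogens. C1 also carries the hydroxyl group, O2 with its hydrogen. The two carbons C1 and C4 are both bonded to N3, and O2 stands on only one of them. C4-O2 forms, a new bond between the oxygen and the carbon of the imine double bond. C1-O2 breaks, and C1 is left with no oxygen. C4-N3 drops to a single bond, and C1-N3 rises to a double bond. N3 is shared by both carbon-nitrogen bonds and is bonded to O2 in neither the reactant nor the product. The product is again an imine, now with a methylene end at C1 on the double bond to N3, while C4 bears the hydroxyl group beside its two methyl groups and N3, four single bonds in all. B3LYP-D3(BJ)/def2-SVP for energies, geometries and harmonic frequencies alike, an ideal gas at 298.15 K and 1 atm; in this class one molecule passes through the saddle point, and barriers count from the minimum at the reactant end of the path. To reach a free energy of activation the electronic barrier is corrected for zero-point energy, for thermal enthalpy and, through minus the temperature times its change, for entropy. The electronic barrier of this step, 64.2 kcal/mol, becomes 63.2 kcal/mol in free energy: the correction amounts to -1.0 kcal/mol. 66 steps of the class are counted: their median correction is -1.5 kcal/mol, and four of five run from -2.9 kcal/mol to -0.5 kcal/mol; this step's correction lies inside that range. The rule to carry over: electronic barrier less 1.5 kcal/mol gives the barrier in free energy, within 1.4 kcal/mol for at least four in five counted steps. The rule's answer for this step is 62.7 kcal/mol, the calculated barrier 63.2 kcal/mol; they part by 0.5 kcal/mol: inside the margin.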